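On the drawn step `CO[C:9]1([OH:3])C[CH:4]1C.O=[C:2]=[NH:6]>>CO[C:9](C[CH:4](C)[C:2](=O)[NH2:6])=[O:3]`, two bonds have to be made, C4-C2 and N6-H3, and two have to be broken, C4-C9 and O3-H3. The steps of its class are taken from two public data sets and computed anew: those in which the same pattern of bonds between the same elements forms, breaks and changes in order. One molecule, `CO[C:9]1([OH:3])C[CH:4]1C`, is a cyclopropane: a three-membered ring of C9, C4 and one unlabelled methylene carbon. C9 carries two oxygens, that of a methoxy group and the hydroxyl oxygen O3, which bears H3. C4 carries a methyl group and one hydrogen. The other molecule, `[NH:6]=[C:2]=O`, is isocyanic acid. Its carbon C2 stands in the middle, doubly bonded to N6 on one side and to an unlabelled oxygen on the other, and N6 carries one hydrogen. Both bonds to be broken lie in the cyclopropane molecule, and both new bonds link it to the isocyanic acid. The ring bond C4-C9 breaks, and the new bond C4-C2 forms at the ring carbon with the methyl group. H3 passes from oxygen O3 to nitrogen N6: the O3-H3 bond is lost and the new bond N6-H3 forms. C9-O3 rises to a double bond and C2-N6 drops to a single bond. The methoxy group, the methyl group and the methylene carbon stay attached where they are drawn. At the saddle point the reacting atoms form a ring of six atoms, running C9, C4, C2, N6, H3, O3. The product, `CO[C:9](=[O:3])C[CH:4](C)[C:2]([NH2:6])=O`, is an open chain with a methyl ester at C9 and a primary amide at C2, whose nitrogen N6 now bears two hydrogens, and C4 now carries that amide carbon. Electronic energies in the gas phase, barriers from the separated molecules; both levels on geometries from B3LYP-D3(BJ)/def2-SVP. Between M06-2X/def2-TZVP and ωB97M-V/def2-TZVP this step's barrier moves by -0.2 kcal/mol: from 34.6 kcal/mol to 34.4 kcal/mol. That move has a median of +0.6 kcal/mol in its class (130 steps computed alike) and runs from -0.6 kcal/mol to +1.4 kcal/mol in eight of ten: this step lies inside that span. For a next step of this class computed alike: add the class's median to the barrier at M06-2X/def2-TZVP and allow for 1.2 kcal/mol: in eight of ten or more of these steps the sum lay that near the barrier at ωB97M-V/def2-TZVP. For this step too the sum came within the allowance: 35.2 kcal/mol, 0.8 kcal/mol from its barrier at ωB97M-V/def2-TZVP; taken as it is, the barrier at M06-2X/def2-TZVP misses that at ωB97M-V/def2-TZVP by 0.2 kcal/mol; this step is one of the 130 steps counted.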